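`[CH:5]#[N+:7][NH-:4].CCC[C:9]1=[CH:8]CCCC1>>CCC[C@:9]12CCCC[C@H:8]1[NH:4][N:7]=[CH:5]2`

`[CH:5]#[N+:7][NH-:4].CCOC(=O)[C:9]1=[CH:8]CCCC1>>CCOC(=O)[C@@:9]12CCCC[C@@H:8]1[NH:4][N:7]=[CH:5]2`

As drawn, from left to right, either reaction is a 1,3-dipolar cycloaddition of a nitrile imine to an alkene.

The single change between the two structures is the group on C9 of the cyclohexene: a propyl chain in the propyl member, and in the ethoxycarbonyl member an ethyl ester joined through its carbonyl carbon. The rest of the two drawings is the same. The nitrile imine is the parent one in both: C5 carries one hydrogen and a triple bond to N7, N7 carries the formal positive charge, and N4 carries one hydrogen and the formal negative charge. The alkene is a six-membered carbon ring with one double bond, C9-C8, and C8 bears a hydrogen. In both reactions two bonds form, C5-C9 and N4-C8. No bond breaks outright: C9-C8 drops to a single bond, and C5-N7 is drawn triple in the reactant and double in the product. The varied group stands directly on a reacting atom, C9, the carbon that takes the new bond to C5. Each product is a five-membered ring of C5, N7, N4, C8 and C9, fused to the six-membered ring along C9-C8, with the hydrogen kept on N4. C9 becomes a quaternary ring-fusion carbon holding the propyl chain or the ester.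

No lower barrier is named where the two lie within 1.0 kcal/mol; the numbers compared are electronic energies at B3LYP-D3(BJ)/def2-SVP; the zero of both barriers is the separated molecules; one set of geometries, from the gas phase, serves both media.

The propyl member comes to a barrier of 7.8 kcal/mol in the gas phase, the ethoxycarbonyl member to one of 4.2 kcal/mol: the two lie 3.6 kcal/mol apart, and the ethoxycarbonyl member has the lower barrier.

In a conductor-like polarizable continuum model of acetonitrile the calculation gives 10.6 kcal/mol for the propyl member and 6.6 kcal/mol for the ethoxycarbonyl member; the ethoxycarbonyl member's is the lower by 4.0 kcal/mol.

The propyl member's barrier moves by +2.8 kcal/mol from the gas phase to the conductor-like model of acetonitrile, the ethoxycarbonyl member's by +2.4 kcal/mol: the gap (the ethoxycarbonyl member's barrier less the propyl member's) goes from -3.6 kcal/mol to -4.0 kcal/mol and so moves by 0.4 kcal/mol.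

Taking the counted pairs of the class together, 52 pairs of 65 reactions, 2.4 kcal/mol is the median size of a barrier's move and 0.4 kcal/mol that of a gap's; eight of ten gaps move by 1.1 kcal/mol or less; 33 of the pairs have a gap that is called in the gas phase: in the conductor-like model of acetonitrile the order is kept in 31 of these, turned round in none and too close to call in 2; this pair is one of those counted.

For a further pair of this class, the gap in the conductor-like model of acetonitrile is estimated as the gap in the gas phase, plus or minus 1.1 kcal/mol in eight cases of ten; a single barrier is another matter: its median move, 2.4 kcal/mol, is at least twice the gap's, 0.4 kcal/mol; how true the continuum model is lies outside these numbers.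

This pair's own move of the gap, 0.4 kcal/mol, lies within the 1.1 kcal/mol that covers eight cases of ten; the pair's order holds: the ethoxycarbonyl member has the lower barrier in the gas phase and in the conductor-like model of acetonitrile.

How often such an estimate holds was counted on some computed cases of the class; for further cases it may hold less often.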